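`[N-:1]=[N+:2]=[O:7].COC[CH:6]=[C:3](C)C>>COC[C@@H:6]1[O:7][N:2]=[N:1][C:3]1(C)C`

`[N-:1]=[N+:2]=[O:7].C[C:3](C)=[CH:6]Oc1ccccc1>>C[C:3]1(C)[N:1]=[N:2][O:7][C@H:6]1Oc1ccccc1`

One class holds both reactions shown: taken from left to right as drawn, either one is a 1,3-dipolar cycloaddition of nitrous oxide to an alkene.

What stays the same in the methoxymethyl member and the phenoxy member is the left-hand partner nitrous oxide, with its chain N1, N2, O7, and the alkene unit of the other partner, in which C3 and C6 are joined by a double bond, C3 carries two methyl groups and C6 carries one hydrogen. The right-hand side of each reaction is one molecule, with a ring of five atoms that runs O7, N2, N1, C3, C6. It has two bonds that the left-hand side lacks, O7-C6 and N1-C3, and these close the ring. C6-C3 drops to a single bond, O7-N2 drops to a single bond, and the formal charges drawn on N1 and N2 are gone. The one group that differs stands on C6 on both sides of each reaction, on an atom whose bonds change. In the methoxymethyl member it is joined to C6 through its methylene carbon, and its oxygen lies one atom further off. In the phenoxy member its oxygen is bonded directly to C6 and carries the phenyl ring.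

One definition serves both members: right-hand side less left-hand side, taken between the separate, relaxed molecules of the two sides; a difference of 1.0 kcal/mol or less is too close to call; above that, the lower reaction energy is the more negative or less positive one; the reaction energies compared are electronic ones, from the single level B3LYP-D3(BJ)/def2-SVP; structures are not part of the comparison: reactants and products are the gas-phase ones in both media.

The methoxymethyl member has a reaction energy of -10.6 kcal/mol in the gas phase, the phenoxy member one of -12.1 kcal/mol; the difference comes to 1.5 kcal/mol, and the lower value belongs to the phenoxy member.

The reaction energies in a conductor-like polarizable continuum model of toluene are -11.3 kcal/mol (the methoxymethyl member) and -12.9 kcal/mol (the phenoxy member): the phenoxy member is lower in reaction energy by 1.6 kcal/mol.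

The difference, the phenoxy member's reaction energy less the methoxymethyl member's, is what a formal exchange would cost or give: the phenoxy member's reaction forwards together with the methoxymethyl member's backwards.

From the gas phase to the conductor-like model of toluene, -0.7 kcal/mol is the shift of the methoxymethyl member's reaction energy and -0.8 kcal/mol that of the phenoxy member's: the difference goes from -1.5 kcal/mol to -1.6 kcal/mol, a change of 0.1 kcal/mol.

In this class, where 242 pairs of 211 reactions are counted, the median sizes are 1.0 kcal/mol for the shift of a reaction energy and 0.3 kcal/mol for the change of a difference; in eight pairs out of ten the change stays at 0.6 kcal/mol or less; of 177 pairs with a lower member in the gas phase, that member is still the lower in the conductor-like model of toluene in 166, the other one in none, and the call is too close in 11; this pair was itself counted for the class.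

For a pair of the class that was not counted, no correction is applied: the difference in the gas phase is taken over in the conductor-like model of toluene, and eight times out of ten that misses by 0.6 kcal/mol or less; of the 177 ranked pairs the ranking survives in 166; a difference changes by 0.3 kcal/mol in the median, a reaction energy on its own shifts by 1.0 kcal/mol: at least twice as much; whether the continuum model is right in itself, these counts do not say.

This pair's own difference changes by 0.1 kcal/mol between the two settings, within the rule's 0.6 kcal/mol; in the gas phase as in the conductor-like model of toluene, the lower reaction energy belongs to the phenoxy member.

How often such an estimate holds was counted on some computed cases of the class; for further cases it may hold less often.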